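In `COC[C:3]1=[CH:6][C@@H:2](C)[S:8](=O)(=O)[CH2:1]1>>COC[C:3](/[CH:6]=[CH:2]\C)=[CH2:1].O=[S:8]=O`, a methyl group and one hydrogen sit on C2, a saturated, stereogenic ring carbon bonded to the sulfonyl sulfur S8. S8 carries two oxygens and is bonded to C1 as well, a ring methylene carbon. Next to C1 stands C3, a double-bond carbon carrying a methoxymethyl group. Its partner in the ring double bond is C6, which carries one hydrogen and is bonded to C2. The reactant is a cyclic sulfone with a five-membered ring that holds one sulfur and four carbons. In the reaction C2-S8 breaks and C1-S8 breaks, the ring opens, and S8 departs with its two oxygens as sulfur dioxide. The organic product is an open-chain diene. C3-C1 rises to a double bond, and C1 is now a terminal methylene. C2-C6 rises to a double bond, drawn in the (Z) form, and C2 is now an alkene carbon. C6-C3 drops to a single bond, which links the two new double bonds.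

This reaction's class has a card (a summary in numbers, counted over reactions of one class), which rests on 35 reactions of our own computing; each is, as drawn, a cheletropic loss of sulfur dioxide from a 3-sulfolene to a diene; without exception they start from a 3-sulfolene with a methyl group on a saturated ring carbon and a group on a double-bond carbon; the card takes, of each reaction, the path that forms the new stereogenic double bond in the (Z) form. What changes across the card's reactions: the group on the double-bond carbon farther from the methyl group; apart from that they are drawn alike. All energies here are electronic, at ωB97M-V/def2-TZVP//B3LYP-D3(BJ)/def2-SVP in the gas phase, and a barrier is measured from the minimum at the reactant end of the path. With 37.7 kcal/mol as their median, eight of ten of the card's barriers fall between 36.5 kcal/mol and 39.0 kcal/mol. As an estimate for a member left out, the median of the others has a mean absolute error of 0.9 kcal/mol; for 94% of the members it lies within two kcal/mol. This reaction's own estimate, made without it, is 37.7 kcal/mol. This reaction's own calculation finds a barrier of 36.5 kcal/mol. That lies at the lower edge of the span of the card's middle eight tenths, within 0.1 kcal/mol of that end. At 1.2 kcal/mol too high, the estimate's miss is larger than the card's mean error of 0.9 kcal/mol. Of the two breaking bonds the card counts, in each reaction, the shorter and the longer; at the saddle point, the shorter breaking bond (C1-S8 here) measures 2.16 Å to 2.30 Å in eight of ten of the card's reactions, 2.24 Å by the card's estimate and 2.27 Å in the calculation; the longer breaking bond (C2-S8 here) measures 2.42 Å to 2.52 Å in eight of ten of the card's reactions, 2.47 Å by the card's estimate and 2.42 Å in the calculation.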